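`COC(=O)[C:5](C(C)=O)=[N+:9]=[N-:6].COC(=O)C[C:2]#[CH:4]`

C5 is the diazo carbon, and it carries an acetyl group and a methyl ester, with N9 and N6 running out from it as the diazo unit. On the other partner, C4 is the end carbon of the alkyne and bears one hydrogen, while C2 bears a methylene group with a second methyl ester on it. The step as drawn is `COC(=O)[C:5](C(C)=O)=[N+:9]=[N-:6].COC(=O)C[C:2]#[CH:4]>>COC(=O)C[C:2]1=[CH:4][C@@:5](C(C)=O)(C(=O)OC)[N:9]=[N:6]1`. As drawn, from left to right, this step is a 1,3-dipolar cycloaddition of a diazo compound to an alkyne.

The new bonds are C5-C4 and N6-C2, so a ring of five atoms closes, with C5, C4, C2, N6 and N9 in it. C5-N9 drops to a single bond, and C5 ends up holding both carbonyl groups.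

The forecaster reasoned that two carbonyl groups on C5 would leave the dipole rather unreactive. It thought that an alkyne with only a methylene-linked ester would be a plain partner. The forecaster concluded that this poorly matched pair would pay for the mismatch in its barrier. On the energy of the step, the forecaster reasoned that new sigma bonds should more than repay the lost alkyne pi bond and the weak diazo double bond. It expected that gain to be tempered by lost conjugation at C5, by a fully substituted new centre and by a ring with no special stabilisation.

How high is the climb? What follows is electronic energy at ωB97M-V/def2-TZVP on geometries from B3LYP-D3(BJ)/def2-SVP in the gas phase, with each barrier counted from the separated molecules, wherever nothing else is named. For this saddle point the calculation arrives at a barrier that comes to 22.3 kcal/mol above the separated molecules, in electronic energy at ωB97M-V/def2-TZVP//B3LYP-D3(BJ)/def2-SVP in the gas phase. The blind forecast of 23.0 kcal/mol for the barrier in electronic energy above the separated molecules at ωB97M-V/def2-TZVP//B3LYP-D3(BJ)/def2-SVP in the gas phase proved 0.7 kcal/mol too high, which counts as a hit.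

That figure is only the first of several for one and the same saddle point. With zero-point energy included, the climb stands as a barrier that comes to 23.0 kcal/mol above the separated molecules, in electronic energy with zero-point energy at ωB97M-V/def2-TZVP//B3LYP-D3(BJ)/def2-SVP in the gas phase. Enthalpy brings a barrier that comes to 22.7 kcal/mol above the separated molecules, in enthalpy at ωB97M-V/def2-TZVP//B3LYP-D3(BJ)/def2-SVP in the gas phase. The free energy of activation is the gap in Gibbs free energy between the saddle point and the starting molecules, the quantity a chemist links to a rate at a given temperature. The next entry is a barrier that comes to 36.0 kcal/mol above the separated molecules, in free energy (harmonic, 1 atm) at ωB97M-V/def2-TZVP//B3LYP-D3(BJ)/def2-SVP in the gas phase. Treating the low modes another way gives a barrier that comes to 37.2 kcal/mol above the separated molecules, in free energy (low modes after Grimme, 1 atm) at ωB97M-V/def2-TZVP//B3LYP-D3(BJ)/def2-SVP in the gas phase. A change of standard state gives a barrier that comes to 34.1 kcal/mol above the separated molecules, in free energy (harmonic, 1 M) at ωB97M-V/def2-TZVP//B3LYP-D3(BJ)/def2-SVP in the gas phase. Both changes at once give a barrier that comes to 35.3 kcal/mol above the separated molecules, in free energy (low modes after Grimme, 1 M) at ωB97M-V/def2-TZVP//B3LYP-D3(BJ)/def2-SVP in the gas phase.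

Now the method, with the structures left alone: one set of structures, the saddle point and the minima on both sides as optimised at B3LYP-D3(BJ)/def2-SVP, gives a barrier in electronic energy above the separated molecules in the gas phase of 16.7 kcal/mol at B3LYP-D3(BJ)/def2-SVP, 16.1 kcal/mol at PBE0-D3(BJ)/def2-SVP, 21.2 kcal/mol at ωB97X-D/def2-SVP, 25.5 kcal/mol at ωB97X-D/def2-TZVP and 22.3 kcal/mol at ωB97M-V/def2-TZVP. Taking the functional used for the geometries as the reference, the shifts read as follows. In electronic energy in the gas phase, the change from B3LYP-D3(BJ)/def2-SVP to PBE0-D3(BJ)/def2-SVP//B3LYP-D3(BJ)/def2-SVP moves the barrier, counted from the separated molecules, by 0.6 kcal/mol: the two values count as about the same. In electronic energy in the gas phase, the change from B3LYP-D3(BJ)/def2-SVP to ωB97X-D/def2-SVP//B3LYP-D3(BJ)/def2-SVP raises the barrier, counted from the separated molecules, by 4.5 kcal/mol. In electronic energy in the gas phase, the change from B3LYP-D3(BJ)/def2-SVP to ωB97X-D/def2-TZVP//B3LYP-D3(BJ)/def2-SVP raises the barrier, counted from the separated molecules, by 8.8 kcal/mol.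

Solvent comes last. Going from the gas phase to a conductor-like polarizable continuum model of toluene at B3LYP-D3(BJ)/def2-SVP, in electronic energy, raises the barrier, counted from the separated molecules, by 1.7 kcal/mol. Going from the gas phase to the SMD (solvation model based on density) continuum model of toluene at B3LYP-D3(BJ)/def2-SVP, in electronic energy, raises the barrier, counted from the separated molecules, by 1.4 kcal/mol. Going from the gas phase to a conductor-like polarizable continuum model of acetonitrile at B3LYP-D3(BJ)/def2-SVP, in electronic energy, raises the barrier, counted from the separated molecules, by 3.0 kcal/mol. Going from the gas phase to the SMD (solvation model based on density) continuum model of acetonitrile at B3LYP-D3(BJ)/def2-SVP, in electronic energy, raises the barrier, counted from the separated molecules, by 2.3 kcal/mol.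

That leaves where the step leads. The path ends on a reaction energy of -32.8 kcal/mol between the minima at the two ends of the path, in electronic energy at ωB97M-V/def2-TZVP//B3LYP-D3(BJ)/def2-SVP in the gas phase. Its two ends also carry a reaction energy of -27.6 kcal/mol between the minima at the two ends of the path, in electronic energy at B3LYP-D3(BJ)/def2-SVP in the gas phase. The whole step comes to a reaction energy of -41.7 kcal/mol between the separate, relaxed molecules of the two sides, in electronic energy at ωB97M-V/def2-TZVP//B3LYP-D3(BJ)/def2-SVP in the gas phase. The blind forecast of -28.0 kcal/mol for the reaction energy in electronic energy between the separate, relaxed molecules of the two sides at ωB97M-V/def2-TZVP//B3LYP-D3(BJ)/def2-SVP in the gas phase proved 13.7 kcal/mol too high.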